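Look at this step with me: `COC(=O)C[N:6]=[N+:5]=[N-:9].C/[CH:2]=[CH:8]/CO>>COC(=O)C[N:6]1[N:5]=[N:9][C@@H:2](C)[C@@H:8]1CO`. Which bonds have to be made? Two have to form: N6-C8 and N9-C2. And what has to be broken? No atom parts from its neighbour on the drawing, but two double bonds give way: N6-N5 drops to a single bond, and C8-C2 drops to a single bond.

Now read the labels. N6 is the azide nitrogen that carries the methylene with the ester group, and N9 is the terminal nitrogen. C2 bears the methyl group and C8 bears the hydroxymethyl group. The drawing puts a formal plus charge on N5 and a formal minus charge on N9, and the product carries neither. Walk around the product: N6, N5, N9, C2, C8 and back to N6, so a ring closes.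

The step drawn here, read from left to right, is a 1,3-dipolar cycloaddition of an azide to an alkene. At the saddle point the reacting atoms form a ring of five atoms. That saddle point and the minima on both sides were optimised at B3LYP-D3(BJ)/def2-SVP, and every other level you meet here is a single point on those geometries. So you have two questions in front of you. How high is the barrier at each level? And how far does each number lie from the one at the geometry's own level?

Let me fix the convention: what follows is electronic energy at B3LYP-D3(BJ)/def2-SVP in the gas phase, with each barrier counted from the separated molecules, wherever nothing else is named. For this step the geometry's own level has a 7.9 kcal/mol barrier at B3LYP-D3(BJ)/def2-SVP in the gas phase, in electronic energy, above the separated molecules.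

What do the other levels give? Begin with the range-separated name on the small basis set, where the calculation arrives at a 12.8 kcal/mol barrier at ωB97X-D/def2-SVP//B3LYP-D3(BJ)/def2-SVP in the gas phase, in electronic energy, above the separated molecules. Keep that functional and change the basis set, and you have an 18.0 kcal/mol barrier at ωB97X-D/def2-TZVP//B3LYP-D3(BJ)/def2-SVP in the gas phase, in electronic energy, above the separated molecules. Now a second functional, with a basis set of its own, and you read a 15.5 kcal/mol barrier at M06-2X/6-311+G(d,p)//B3LYP-D3(BJ)/def2-SVP in the gas phase, in electronic energy, above the separated molecules.

And the two ends of the path, how far apart are they? Start again from the geometry's own level, with a -37.5 kcal/mol reaction energy at B3LYP-D3(BJ)/def2-SVP in the gas phase, in electronic energy, between the separate, relaxed molecules of the two sides. The next level in our order has a -44.2 kcal/mol reaction energy at ωB97X-D/def2-SVP//B3LYP-D3(BJ)/def2-SVP in the gas phase, in electronic energy, between the separate, relaxed molecules of the two sides. Its partner on the other basis set has a -36.1 kcal/mol reaction energy at ωB97X-D/def2-TZVP//B3LYP-D3(BJ)/def2-SVP in the gas phase, in electronic energy, between the separate, relaxed molecules of the two sides. The remaining level closes the row with a -39.5 kcal/mol reaction energy at M06-2X/6-311+G(d,p)//B3LYP-D3(BJ)/def2-SVP in the gas phase, in electronic energy, between the separate, relaxed molecules of the two sides.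

Now back to the barrier, and to the second question, taking the levels in the same order. For the opening level, set against B3LYP-D3(BJ)/def2-SVP, ωB97X-D/def2-SVP//B3LYP-D3(BJ)/def2-SVP raises the barrier, counted from the separated molecules, by 4.9 kcal/mol; both barriers are in electronic energy in the gas phase. For the next one, set against B3LYP-D3(BJ)/def2-SVP, ωB97X-D/def2-TZVP//B3LYP-D3(BJ)/def2-SVP raises the barrier, counted from the separated molecules, by 10.1 kcal/mol; both barriers are in electronic energy in the gas phase. And for the remaining level, set against B3LYP-D3(BJ)/def2-SVP, M06-2X/6-311+G(d,p)//B3LYP-D3(BJ)/def2-SVP raises the barrier, counted from the separated molecules, by 7.6 kcal/mol; both barriers are in electronic energy in the gas phase.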